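Reading the drawing for this pair: `O=[C:1]=[C:6](Cl)Cl.CC[C:2]#[C:9]Cl>>CC[C:2]1=[C:9](Cl)[C:6](Cl)(Cl)[C:1]1=O`. In `O=[C:1]=[C:6](Cl)Cl`, C6 carries two chlorines and C1 carries the oxygen. In `CC[C:2]#[C:9]Cl`, C2 carries an ethyl group and C9 carries a chlorine. The other member has the difluoromethyl group on C9 in place of that chlorine, `CC[C:2]#[C:9]C(F)F`, and the partner `O=[C:1]=[C:6](Cl)Cl` is untouched. Two bonds form, C6-C9 and C1-C2. C6-C1, drawn double in the partner, drops to a single bond, and C2-C9 goes from triple to double as drawn. The chloro product `CC[C:2]1=[C:9](Cl)[C:6](Cl)(Cl)[C:1]1=O` has a four-membered ring, and the difluoromethyl product is `CC[C:2]1=[C:9](C(F)F)[C:6](Cl)(Cl)[C:1]1=O`. The varied group stands directly on C9, an atom that takes on a new bond, and one atom from C2, which takes on the other new bond.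

What does the swap do to the barrier? And what differs at the transition state, bond by bond and atom by atom?

Unless the sentence names something else, read every energy as electronic energy at ωB97M-V/def2-TZVP on geometries from B3LYP-D3(BJ)/def2-SVP in the gas phase and every barrier as measured from the complex of the two partners. In the calculation, from the chloro member to the difluoromethyl member the barrier in electronic energy above the complex of the two partners at ωB97M-V/def2-TZVP//B3LYP-D3(BJ)/def2-SVP in the gas phase goes up by 4.1 kcal/mol, from 19.8 kcal/mol to 23.9 kcal/mol.

Now the two transition states. A note for reading them: the bond orders are of Wiberg's kind, in the IAO basis and the charges are IAO charges, at B3LYP-D3(BJ)/def2-SVP. The varied group stands on C9, and the bond to look at next is C6-C9. How long is it in each optimised structure? Here C6-C9 at the transition state of the difluoromethyl member, 2.76 Å, is shorter than that bond at the transition state of the chloro member, 2.91 Å. Then to the other new bond, where C1-C2 at the transition state of the difluoromethyl member, 1.74 Å, is shorter than that bond at the transition state of the chloro member, 1.78 Å. Which of the two has come further in each member? C1-C2 is further along than C6-C9 at the transition state of the chloro member, and at the transition state of the difluoromethyl member, C1-C2 is further along than C6-C9. Where on the path do the saddle points sit? The transition state is early in both members. Where does each step end in the calculation? The reaction energy in electronic energy between the minima at the two ends of the path at ωB97M-V/def2-TZVP//B3LYP-D3(BJ)/def2-SVP in the gas phase for the difluoromethyl member, -51.3 kcal/mol, is higher than that for the chloro member, -58.9 kcal/mol.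

Charges next, for the four carbons that take part. The two members are about the same in the charge on C6 and the charge on C1, all at the transition state. On the carbon that holds the varied group, the charge on C9 at the transition state of the chloro member, -0.04 e, is more negative than that at the transition state of the difluoromethyl member, 0.02 e. On its neighbour across the triple bond, the charge on C2 at the transition state of the difluoromethyl member, 0.04 e, is more positive than that at the transition state of the chloro member, -0.01 e. Does the charge on C2 at the transition state go along with the barrier in this pair?

In this pair the lower barrier in electronic energy above the complex of the two partners at ωB97M-V/def2-TZVP//B3LYP-D3(BJ)/def2-SVP in the gas phase goes with the more negative charge on C2 at the transition state.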